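Let us put on the whiteboard what the forecaster could see, and what it could not. It had the two drawn structures, `CC/C=C(/C)C(C)=O` going to `C/C(O)=C(\C)C1CC1`, the list of bonds that change, and the question. It had no geometry and no energy from any calculation.

The labelled drawing is `C[C:1](=[O:3])/[C:4](C)=[CH:6]\C[CH3:2]>>C/[C:1]([OH:3])=[C:4](\C)[CH:6]1C[CH2:2]1`. Reading it, C2 is the end carbon of the ethyl group that hangs on C6. H2 sits on C2. O3 is the carbonyl oxygen on C1, and C1 is joined to C4, which is double-bonded to C6. In the step C2-H2 breaks, O3-H2 forms, and C6-C2 forms, so a three-membered ring closes on C6. The double bond moves as well: C1-O3 drops to a single bond, C1-C4 rises to a double bond, C6-C4 drops to a single bond. The reacting atoms C2, H2, O3, C1, C4 and C6 make a ring of six.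

Now the forecast. The forecaster reasoned that nothing helps the breaking bond, since C2 is a plain methyl carbon. It reasoned that the product pays for a cyclopropane ring and also for trading a ketone for an enol. The barrier should therefore lie above what thermal pericyclic steps usually ask. The forecaster concluded that such a costly product would pull the transition state toward itself. It pictured the hydrogen past the midpoint on its way to oxygen, and it thought that O3-H2 would be only somewhat stretched from its final value. The forecaster argued that the closing ring would force C6 and C2 near each other before bonding is complete.

We turn to the geometry. The calculation gives a saddle point with 2.08 Å for C6-C2 and 1.12 Å for O3-H2 and 1.54 Å for C2-H2 at the transition state. For reference, we have C2-H2 measuring 1.10 Å at the reactant end of the path, and then C6-C2 measuring 1.52 Å at the product end of the path and O3-H2 measuring 0.96 Å. The saddle point carries a single imaginary frequency of 1162i cm-1. In that mode, C2-H2 makes up 52% of the stretching of the three forming and breaking bonds in the imaginary mode, and O3-H2 makes up 46% of the stretching of the three forming and breaking bonds in the imaginary mode, while C6-C2 makes up 1% of the stretching of the three forming and breaking bonds in the imaginary mode.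

How far has each bond come? A word on definitions: charges are IAO charges and bond orders are Wiberg bond orders in the IAO basis, at B3LYP-D3(BJ)/def2-SVP. By the calculation, C2-H2 has covered 67% of the way to its product bond order at the transition state, O3-H2 has covered 64% of the way to its product bond order, and C6-C2 has covered 43% of the way to its product bond order. Across the set, on average the three forming and breaking bonds stand at 58% of their change in bond order. The calculation also gives a synchronicity of 0.87 at the transition state, and the path has a single stage. The hydrogen in flight is worth a look: the calculation gives H2 with a charge of 0.14 e at the reactant end of the path and then H2 with a charge of 0.28 e at the transition state.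

Only now do we need energies, and the convention comes with them: what follows is electronic energy at M06-2X/def2-TZVP on geometries from B3LYP-D3(BJ)/def2-SVP in the gas phase wherever nothing else is named, with each barrier counted from the minimum at the reactant end of the path. For the climb the calculation gives a barrier of 62.9 kcal/mol in electronic energy above the minimum at the reactant end of the path at M06-2X/def2-TZVP//B3LYP-D3(BJ)/def2-SVP in the gas phase. For the step as a whole it gives a reaction energy of 18.5 kcal/mol in electronic energy between the minima at the two ends of the path at M06-2X/def2-TZVP//B3LYP-D3(BJ)/def2-SVP in the gas phase. How does the climb look with the other functionals? According to the calculation, on this one geometry the barrier in electronic energy above the minimum at the reactant end of the path in the gas phase comes to 61.0 kcal/mol at B3LYP-D3(BJ)/def2-SVP, 64.2 kcal/mol at ωB97M-V/def2-TZVP and 62.9 kcal/mol at M06-2X/def2-TZVP.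

We go through the items one at a time. On the barrier: the blind forecast of 58.0 kcal/mol for the barrier in electronic energy above the minimum at the reactant end of the path at M06-2X/def2-TZVP//B3LYP-D3(BJ)/def2-SVP in the gas phase came out 4.9 kcal/mol too low. On the ring-closing distance: the blind forecast of 2.05 Å for C6-C2 at the transition state came out 0.03 Å too short, which counts as a hit. On the distance from oxygen to hydrogen: the forecast of 1.28 Å for O3-H2 came out 0.16 Å too long. On the place of the saddle point along the path: the blind forecast that the transition state would be late does not hold: this is a central transition state.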